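Two things stay the same in both reactions: the ring and the bond that opens it. Each reactant holds a four-membered ring of three carbons and one oxygen, with two methyl groups on one ring carbon and a double bond between the other two carbons, in `CCC(=O)C1=COC1(C)C` and in `COC(=O)OC1=COC1(C)C`. With labels on the reacting atoms, the step of the propanoyl member is drawn as `CCC(=O)[C:4]1=[CH:1][O:7][C:5]1(C)C>>CCC(=O)[C:4]([CH:1]=[O:7])=[C:5](C)C`. O7-C5 breaks and the ring is gone. O7-C1 rises to a double bond, C4-C5 rises to a double bond, and C1-C4 drops to a single bond, in the same step.

What is changed? The group on C4, and nothing else. In one member C4 carries a propanoyl group, joined through its carbonyl carbon; in the other it carries a methoxycarbonyloxy group, joined through an oxygen. C4 stands in the ring next to C5, the carbon that parts from O7, and the varied group sits on neither end of the breaking bond. Two questions are open. How high is the barrier for each member, and what differs at the two transition states?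

How high, then, is the barrier? Read every energy as electronic energy at ωB97M-V/def2-TZVP on geometries from B3LYP-D3(BJ)/def2-SVP in the gas phase unless the sentence names something else, and every barrier as measured from the reactant at its lowest located minimum. On that footing, from the propanoyl member to the methoxycarbonyloxy member the barrier in electronic energy above the reactant at its lowest located minimum at ωB97M-V/def2-TZVP//B3LYP-D3(BJ)/def2-SVP in the gas phase goes up by 3.5 kcal/mol, from 23.5 kcal/mol to 27.0 kcal/mol.

Now the two transition states. By bond order is meant the Wiberg bond order in the IAO basis, by charge the IAO charge, at B3LYP-D3(BJ)/def2-SVP. The bond to ask about is O7-C5, the one drawn as breaking. How long is it at the saddle point of each member? O7-C5 at the transition state of the methoxycarbonyloxy member, 2.08 Å, is shorter than that bond at the transition state of the propanoyl member, 2.13 Å.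

And where along the path does each saddle point stand? The transition state of the propanoyl member is late, while the transition state of the methoxycarbonyloxy member is central.

Where does each step end? Both products carry a carbon-oxygen double bond at C1 and a carbon-carbon double bond between C4 and C5, with the two methyl groups on C5. Between reactant and product, the reaction energy in electronic energy between the reactant and the product, each at its lowest located minimum at ωB97M-V/def2-TZVP//B3LYP-D3(BJ)/def2-SVP in the gas phase for the propanoyl member, -12.9 kcal/mol, is higher than that for the methoxycarbonyloxy member, -24.5 kcal/mol.

That leaves the two ends of the breaking bond and the charge each carries at the transition state. At the oxygen end, the charge on O7 at the transition state of the propanoyl member, -0.45 e, and that at the transition state of the methoxycarbonyloxy member, -0.46 e, are about the same. C5 stands next to the varied group. At this carbon, the charge on C5 at the transition state of the propanoyl member, 0.31 e, is more positive than that at the transition state of the methoxycarbonyloxy member, 0.26 e. Does the charge on C5 at the transition state go along with the barrier here?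

In this pair the lower barrier in electronic energy above the reactant at its lowest located minimum at ωB97M-V/def2-TZVP//B3LYP-D3(BJ)/def2-SVP in the gas phase goes with the more positive charge on C5 at the transition state.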